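Let us start with what stands on the reacting atoms. In `C/[N+:4]([CH2-:5])=[CH:3]/C#N` the positively charged N4 carries a methyl group and sits between two carbons: C5, a bare methylene end drawn with the negative charge, and C3, which bears a cyano group. In `FC(F)(F)[CH:9]=[CH2:2]` the alkene has an unsubstituted methylene end, C2, and C9, which bears the trifluoromethyl group. The product `C[N:4]1[CH2:5][C@@H:9](C(F)(F)F)[CH2:2][C@H:3]1C#N` tells us the pairing. C3-C2 forms and C5-C9 forms, and C2-C9 and N4-C3 each drop to a single bond. What we get as drawn is a five-membered ring with one nitrogen in it. The saddle point we are discussing is the exo one.

Now, how high is the barrier of this step? And which number do we mean when we say that word, given one and the same saddle point? We need a convention before we write anything down: energies are given in electronic energy at ωB97M-V/def2-TZVP//B3LYP-D3(BJ)/def2-SVP in the gas phase, unless something else is named, and a barrier is counted from the separated molecules.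

In that convention the computed result is a -0.4 kcal/mol barrier in electronic energy above the separated molecules at ωB97M-V/def2-TZVP//B3LYP-D3(BJ)/def2-SVP in the gas phase. We write the sign on the board as it stands and move on through the kinds of energy.

What does the vibrational ground level do to it? Here going from electronic energy to electronic energy with zero-point energy at B3LYP-D3(BJ)/def2-SVP in the gas phase raises the barrier, counted from the separated molecules, by 1.6 kcal/mol. With that term included we have a 1.2 kcal/mol barrier in electronic energy with zero-point energy above the separated molecules at ωB97M-V/def2-TZVP//B3LYP-D3(BJ)/def2-SVP in the gas phase.

The enthalpy of activation is the difference in heat content between the saddle point and the starting molecules, thermal contributions included. The calculation finds a 0.5 kcal/mol barrier in enthalpy above the separated molecules at ωB97M-V/def2-TZVP//B3LYP-D3(BJ)/def2-SVP in the gas phase. For our step going from electronic energy to enthalpy at B3LYP-D3(BJ)/def2-SVP in the gas phase moves the barrier, counted from the separated molecules, by 0.9 kcal/mol, which counts as about the same.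

What happens on the way to free energy? At this point going from electronic energy to free energy (harmonic, 1 atm) at B3LYP-D3(BJ)/def2-SVP in the gas phase raises the barrier, counted from the separated molecules, by 15.2 kcal/mol. The value on the board becomes a 14.9 kcal/mol barrier in free energy (harmonic, 1 atm) above the separated molecules at ωB97M-V/def2-TZVP//B3LYP-D3(BJ)/def2-SVP in the gas phase.

Does the standard state matter? With the other one we obtain a 13.0 kcal/mol barrier in free energy (harmonic, 1 M) above the separated molecules at ωB97M-V/def2-TZVP//B3LYP-D3(BJ)/def2-SVP in the gas phase.

And how are the low modes handled? With the other treatment the same saddle point comes out with a 15.0 kcal/mol barrier in free energy (low modes after Grimme, 1 atm) above the separated molecules at ωB97M-V/def2-TZVP//B3LYP-D3(BJ)/def2-SVP in the gas phase.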